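The trifluoroacetyl member is drawn as `C/[N:7]=[N+:1](\C)[N-:3]C(=O)C(F)(F)F.[CH:5]#[CH:2]>>C[N:7]1[N:1](C)[N:3](C(=O)C(F)(F)F)[CH:2]=[CH:5]1`, and the ethyl member as `CC[N-:3]/[N+:1](C)=[N:7]/C.[CH:5]#[CH:2]>>CC[N:3]1[N:1](C)[N:7](C)[CH:5]=[CH:2]1`. The two reactions shown share their class: either one, taken from left to right as drawn, is a 1,3-dipolar cycloaddition of an azimine to an alkyne.

The single change between the two structures is the group on N3: a trifluoroacetyl group in the trifluoroacetyl member, an ethyl group in the ethyl member. On the left-hand side of each reaction stand two molecules, the open-chain azimine and the alkyne. The azimine is a chain of three nitrogen atoms, N7, N1 and N3: N7 has a double bond to N1, N1 bears the formal positive charge, and N3 bears the formal negative charge. The alkyne is C5 and C2 joined by a triple bond. On the right-hand side of each reaction stands one molecule, a five-membered ring of N7, N1, N3, C2 and C5 with no formal charges. Two bonds are new in both members: N7-C5 and N3-C2. N7-N1 drops to a single bond, and C5-C2 is a double bond in the ring. No connection between atoms is gone. The varied group is bonded directly to N3 on both sides, through its carbonyl carbon in the trifluoroacetyl member and through its methylene carbon in the ethyl member. N3 is itself an atom whose bonds change, as one end of the new bond N3-C2.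

The structures of reactants and products were optimised once, in the gas phase, and both media use them; only the medium changes; the reaction energies stay electronic and at B3LYP-D3(BJ)/def2-SVP; one definition serves both members: right-hand side less left-hand side, taken between the separate, relaxed molecules of the two sides; two reaction energies within 1.0 kcal/mol of each other are too close to call; otherwise the more negative one is named as the lower. For the reaction energy in the gas phase the calculation returns -64.6 kcal/mol for the trifluoroacetyl member and -55.8 kcal/mol for the ethyl member, so that the trifluoroacetyl member lies 8.8 kcal/mol lower. In a conductor-like polarizable continuum model of toluene, -59.9 kcal/mol is computed as the reaction energy of the trifluoroacetyl member, -52.7 kcal/mol as that of the ethyl member: a difference of 7.2 kcal/mol, and the trifluoroacetyl member lies lower. The difference, the ethyl member's reaction energy less the trifluoroacetyl member's, is what a formal exchange would cost or give: the ethyl member's reaction forwards together with the trifluoroacetyl member's backwards. As the medium changes, the trifluoroacetyl member's reaction energy shifts by +4.7 kcal/mol, the ethyl member's by +3.1 kcal/mol: the difference goes from +8.8 kcal/mol to +7.2 kcal/mol, a change of 1.6 kcal/mol. In this class, where 570 pairs of 377 reactions are counted, a reaction energy shifts by 3.7 kcal/mol in the median, a difference by 0.8 kcal/mol (sizes only); eight in ten differences change by 1.7 kcal/mol at most; of 447 pairs with a lower member in the gas phase, that member is still the lower in the conductor-like model of toluene in 423, the other one in none, and the call is too close in 24; this pair was itself counted. In the case of one more pair from this class, the difference in the conductor-like model of toluene can be put equal to the one in the gas phase, a rule that is off by 1.7 kcal/mol or less eight times out of ten; the lower member stays the lower in 423 of 447 pairs that can be ranked; single reaction energies are shifted at least twice as much, 3.7 kcal/mol against 0.8 kcal/mol in the median; the counts compare one setting with the other and give no verdict on the continuum model. This pair: a change of 1.6 kcal/mol in the difference, within the 1.7 kcal/mol that covers eight pairs in ten; in the gas phase as in the conductor-like model of toluene, the lower reaction energy belongs to the trifluoroacetyl member.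

How often such an estimate holds was counted on some computed cases of the class; for further cases it may hold less often.

With the geometries unchanged, a better level, ωB97M-V/def2-TZVP, gives gas-phase reaction energies of -61.0 kcal/mol for the trifluoroacetyl member and -55.0 kcal/mol for the ethyl member.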